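Let me take this one step at a time. I begin with what the forecaster could see: the structures, the bonds that change, the level and the medium. It could see no number of the calculation.

Here is the step: `c12cc(-c3cccnc3)c[c:4]([Cl:3])c1c(n(cc2)CCC)=O.C[S-:1]>>CCCn1c(=O)c2[c:4]([S:1]C)cc(-c3cccnc3)cc2cc1.[Cl-:3]`. As drawn, the step is an attack by an anion at an aromatic carbon that bears a halogen. The substrate bears Cl3 on C4. The methanethiolate brings S1. Two bonds change. C4-S1 forms. C4-Cl3 breaks. Chloride leaves as the anion.

Now the forecaster's reasoning, as I retell it. The forecaster reasoned that negative charge in the ring could flow into the lactam carbonyl oxygen. The forecaster judged that carbonyl a weaker acceptor than a nitro group because the nitrogen would donate into it. The forecaster thought the pyridyl ring would offer only a mild inductive pull. The carbonyl should also add some lone-pair repulsion toward the incoming sulfur. The forecaster judged the thiolate soft and mistook it for a fairly weak nucleophile, when it is in fact a strong one. Ion-dipole contacts should hold the partners together in the gas phase, and these should be partly given up at the transition state. The forecaster concluded with one figure for the barrier.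

The geometry came from a further line of thought. The forecaster pictured a transition state roughly balanced between bond making and bond breaking. C4-Cl3 should be stretched there, with its cleavage incomplete. C4-S1 should be noticeably longer than in the product because the sulfur is large.

That closes the forecast. I go to the calculation and commit to each item in turn.

The neural network potential OrbMol v2 produced the coordinates and energies. The zero is the two partners' complex, in gas-phase electronic energy. GFN2-xTB gave both the charges and the Wiberg bond orders.

I begin with the bond to chlorine. The reactant has C4-Cl3 of length 1.74 Å at the path's reactant end. The saddle point shows a bond order of 0.95 for C4-Cl3 at the saddle point and C4-Cl3 measuring 1.76 Å at the saddle. The guess of 2.10 Å for C4-Cl3 turned out 0.34 Å too long.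

The bond to sulfur comes now. The product has C4-S1 at 1.78 Å in the path's last minimum. At the transition state I read a bond order of 0.30 for C4-S1 at the transition state and C4-S1 measuring 2.54 Å at the transition state. The guess of 2.20 Å for C4-S1 came out 0.34 Å too short.

That leaves the energies. For the step as a whole I get a -32.4 kcal/mol reaction energy, from the first minimum to the last, the products staying together as one complex. The climb to the saddle point comes out as a 10.2 kcal/mol barrier. The blind guess of 19.0 kcal/mol for the barrier was 8.8 kcal/mol too high. The start is one located arrangement of the partners, in one conformer, which need not be the lowest. The potential stands in for ωB97M-V in def2-TZVPD. A shift fitted to DFT on related steps lowered the energy of the saddle point by three tenths of a kcal/mol.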